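I start with `C[C:1]12C(C[C:8]1=O)C[CH:4]=[CH:2]2` and read what sits where. C1 is a quaternary ring-fusion carbon. It carries a methyl group, the ketone carbon C8 and the alkene carbon C2. C2 is doubly bonded to C4, and C4 has a methylene neighbour. C8 belongs to a four-membered ring that holds the carbonyl group, and this ring shares one edge with a five-membered ring.

Now the target, `C[C:1]1=[CH:2][CH:4]2CC1C[C:8]2=O`. C8 has left C1 and sits on C4. I write the changes down. C8-C1 breaks. C4-C8 forms. C1-C2 rises to a double bond. C4-C2 drops to a single bond. The reacting atoms C1, C2, C4 and C8 make a ring of four atoms at the transition state. The acyl carbon walks from one end of a three-carbon unit to the other end.

What would one expect from the drawing alone? The forecaster reasoned that such a shift of a carbon across an allyl unit should pass through a strongly stretched, biradical-like arrangement. It reasoned that C8-C1 should give way most easily, since C1 would become an allylic centre and C8 an acyl centre. The forecaster thought that the methyl group on C1 would help this bond to open. Bond formation at C4 was expected to wait until the acyl fragment had swung across to the other terminus. The forecaster pictured a path in two stages around a single saddle. It reasoned that the two ends should be alike in energy, so the saddle was expected to be central. The forecaster argued that the climb would cost nearly a whole carbon-carbon bond, and it expected only partial relief from the allyl and acyl centres.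

Now I walk the path. I fix the conventions before anything else: the level is B3LYP-D3(BJ)/def2-SVP in the gas phase and the energies are given in electronic energy, unless something else is named; a barrier is counted from the minimum at the reactant end of the path. One more definition: bond orders are Wiberg bond orders in the IAO basis.

I go to the top and look at both bonds to C8. In the calculation, at 47% of the stretch of the path in which the bonds change the electronic energy at B3LYP-D3(BJ)/def2-SVP in the gas phase is 48.0 kcal/mol above the minimum at the reactant end of the path, with C4-C8 at 2.28 Å (bond order 0.29), C8-C1 at 2.06 Å (0.36). Where does the saddle stand? The transition state comes at 47% of the stretch of the path in which the bonds change. On its place, the blind forecast that the transition state would be central holds: judged by how far the bond changes have come, the transition state is central.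

How high is the climb? From the reactant minimum I get a 48.0 kcal/mol barrier in electronic energy above the minimum at the reactant end of the path at B3LYP-D3(BJ)/def2-SVP in the gas phase. A single-point energy on the same geometry yields a 51.7 kcal/mol barrier in electronic energy above the minimum at the reactant end of the path at ωB97M-V/def2-TZVP//B3LYP-D3(BJ)/def2-SVP in the gas phase. As to the height, the blind forecast of 40.0 kcal/mol for the barrier in electronic energy above the minimum at the reactant end of the path at B3LYP-D3(BJ)/def2-SVP in the gas phase lies 8.0 kcal/mol under the calculated value.

Next I ask about the sequence of the two bonds to C8. C8-C1 reaches half of its change at 39% of the stretch of the path in which the bonds change. C4-C8 reaches half of its change at 61% of that stretch. The blind forecast that C8-C1 would change before C4-C8 along the path holds: along the path C8-C1 changes before C4-C8.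

I move on toward the product side and check the same two distances again. Here at 74% of the stretch of the path in which the bonds change the electronic energy at B3LYP-D3(BJ)/def2-SVP in the gas phase is 29.3 kcal/mol above the minimum at the reactant end of the path, with C4-C8 at 1.96 Å (bond order 0.64), C8-C1 at 2.34 Å (0.12).

One question remains, the shape of the path as a whole. For that, the blind forecast that the path would run in two stages does not hold: the path runs in one stage.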